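The bonds that change are named by the atom labels of the reaction `CC(C)/[CH:8]=[S+:7]/[O-:9].C/[CH:2]=[CH:1]\C(F)(F)F>>CC(C)[C@H:8]1[S:7][O:9][C@H:1](C(F)(F)F)[C@@H:2]1C`. C8-C2 forms and O9-C1 forms, so two new bonds join the two molecules. C8-S7 drops to a single bond, and C2-C1 drops to a single bond. S7-O9 is drawn as a single bond on both sides of the arrow.

The three-atom unit is C8, S7 and O9. C8 carries one hydrogen and the isopropyl group, S7 is drawn with a formal positive charge, and O9 is drawn with a formal negative charge. C8 and O9 are the two ends of this unit, each bonded to S7, and S7 takes on no new neighbour. The two-carbon unit is the alkene. C2 carries the methyl group and one hydrogen, C1 carries the trifluoromethyl group and one hydrogen, and as drawn the two groups stand on the same side of the C2-C1 double bond.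

The labels fix which end goes to which carbon: C8 attaches to C2, the carbon with the methyl group, and O9 attaches to C1, the carbon with the trifluoromethyl group. In the product S7 has two single bonds, to C8 and to O9, and the formal charges of the reactant are gone. The product is a saturated ring of five atoms, running C8, S7, O9, C1, C2 and back to C8, with the isopropyl group on C8, the trifluoromethyl group on C1 and the methyl group on C2. Its three ring carbons are all stereocentres as drawn. At the saddle point of this step the reacting atoms C8, S7, O9, C1 and C2 form a ring of five atoms, and the transition state is exo.

Energies are electronic, at B3LYP-D3(BJ)/def2-SVP; the barrier is counted from the complex of the two partners; each number in a solvent rests on single points at the gas-phase geometries and is set against the gas phase; 0.5 kcal/mol or less counts as about the same. For passage through this saddle point the calculation gives a barrier of 16.3 kcal/mol in the gas phase. In the conductor-like model acetonitrile raises the barrier by 0.9 kcal/mol and toluene raises it by 0.5 kcal/mol: the second counts as about the same as in the gas phase. In SMD acetonitrile raises the barrier by 0.4 kcal/mol and toluene raises it by 0.4 kcal/mol: both count as about the same as in the gas phase. For each solvent the two continuum models, the conductor-like one and SMD, give barriers within 0.5 kcal/mol of each other. The charges are IAO charges. The labelled atoms are C8, S7 and O9 of the three-atom unit and C2 and C1 of the alkene, where C8-C2 and O9-C1 form and C8-S7 and C2-C1 drop to single bonds, while S7-O9 is drawn single throughout. Signs aside, the labelled atoms bear 0.47 e less charge at the transition state than at the reactant end of the path. In every 100 steps computed alike whose labelled atoms bear over 0.10 e less charge, signs aside, at the transition state, acetonitrile in the conductor-like model lowers the barrier in 31, raises it in 34 and leaves it about the same in 35: this step belongs to the 34 with the higher barrier; in SMD acetonitrile leaves this step's barrier about the same. Oxidised sulfur needs a larger basis than def2-SVP. This step's gas-phase barrier is better taken from ωB97M-V/def2-TZVP, which on the same geometries gives 25.0 kcal/mol.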